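New bonds in `CCC/[C:6](C)=[S+:1]/[O-:4].c1cncc([C:7]#[CH:5])c1>>CCC[C@:6]1(C)[S:1][O:4][CH:5]=[C:7]1c1cccnc1`: C6-C7 and O4-C5, the two that neither partner has as drawn. C6-S1 drops to a single bond. C7-C5 is drawn triple in the alkyne and double in the product. S1-O4 is drawn single on both sides, while S1 and O4 lose their formal charges. C6 carries the methyl and propyl groups, C7 the pyridine ring, and C5 its hydrogen. The atoms C6, S1, O4, C5 and C7 make a ring of five atoms in the product. As drawn, from left to right, this step is a 1,3-dipolar cycloaddition of a sulfine (a thiocarbonyl oxide) to an alkyne.

How high is the saddle point of this step? From which minimum is that height counted, and how far does the number move when the level or the medium changes?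

Energies are given in electronic energy at ωB97M-V/def2-TZVP//B3LYP-D3(BJ)/def2-SVP in the gas phase, unless something else is named, and a barrier is counted from the separated molecules. For this saddle point the calculation gives a barrier of 23.8 kcal/mol in electronic energy above the separated molecules at ωB97M-V/def2-TZVP//B3LYP-D3(BJ)/def2-SVP in the gas phase.

Now the starting point: from where else can the count begin? The step also has a barrier of 29.8 kcal/mol in electronic energy above the complex of the two partners at ωB97M-V/def2-TZVP//B3LYP-D3(BJ)/def2-SVP in the gas phase. Same two zeros on the surface where the geometries were optimised: counted from the complex of the two partners the barrier in electronic energy at B3LYP-D3(BJ)/def2-SVP in the gas phase is 8.8 kcal/mol higher than counted from the separated molecules. Keep basis-set superposition in mind: with a double-zeta basis, partners that sit close use each other's basis functions, so the complex and the saddle point both come out a few kcal/mol too low relative to the separated molecules.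

Next question: what happens to the height when the geometries stay put and only the method changes? With the saddle point and the minima on both sides kept as optimised at B3LYP-D3(BJ)/def2-SVP, the barrier in electronic energy above the separated molecules in the gas phase comes to 12.3 kcal/mol at B3LYP-D3(BJ)/def2-SVP, 24.1 kcal/mol at M06-2X/def2-TZVP, 20.0 kcal/mol at PBE0-D3(BJ)/def2-TZVP, 26.5 kcal/mol at ωB97X-D/def2-TZVP and 23.8 kcal/mol at ωB97M-V/def2-TZVP. Worth writing the shifts out singly. Set against B3LYP-D3(BJ)/def2-SVP, PBE0-D3(BJ)/def2-TZVP//B3LYP-D3(BJ)/def2-SVP raises the barrier, counted from the separated molecules, by 7.7 kcal/mol, both in electronic energy in the gas phase. Next to it, set against B3LYP-D3(BJ)/def2-SVP, M06-2X/def2-TZVP//B3LYP-D3(BJ)/def2-SVP raises the barrier, counted from the separated molecules, by 11.8 kcal/mol, both in electronic energy in the gas phase. And set against B3LYP-D3(BJ)/def2-SVP, ωB97X-D/def2-TZVP//B3LYP-D3(BJ)/def2-SVP raises the barrier, counted from the separated molecules, by 14.2 kcal/mol, both in electronic energy in the gas phase.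

Last variable for these notes: a continuum around the molecules, with two solvents and two models each, which makes four shifts. Going from the gas phase to a conductor-like polarizable continuum model of acetonitrile at B3LYP-D3(BJ)/def2-SVP, in electronic energy, raises the barrier, counted from the separated molecules, by 3.7 kcal/mol, and going from the gas phase to the SMD (solvation model based on density) continuum model of acetonitrile at B3LYP-D3(BJ)/def2-SVP, in electronic energy, raises the barrier, counted from the separated molecules, by 3.5 kcal/mol. Going from the gas phase to a conductor-like polarizable continuum model of toluene at B3LYP-D3(BJ)/def2-SVP, in electronic energy, raises the barrier, counted from the separated molecules, by 2.0 kcal/mol, and going from the gas phase to the SMD (solvation model based on density) continuum model of toluene at B3LYP-D3(BJ)/def2-SVP, in electronic energy, raises the barrier, counted from the separated molecules, by 2.7 kcal/mol.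

Where does the step lead, once the ring is closed? The step has a reaction energy in electronic energy between the minima at the two ends of the path at ωB97M-V/def2-TZVP//B3LYP-D3(BJ)/def2-SVP in the gas phase that comes to -39.8 kcal/mol. The path shows a reaction energy in electronic energy between the minima at the two ends of the path at B3LYP-D3(BJ)/def2-SVP in the gas phase that comes to -48.3 kcal/mol.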